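`O=[c:4]1[o:5][c:6](-c2cccc(C3CCC3)c2)[n:2][s:8]1`

Groups on the reacting atoms: C6 carries a phenyl ring, and that phenyl ring bears a cyclobutyl group meta to C6. C4 carries an exocyclic carbonyl oxygen, which has no label. N2, O5 and S8 carry no substituent at all; each has just its two ring neighbours. The step as drawn: `O=[c:4]1[o:5][c:6](-c2cccc(C3CCC3)c2)[n:2][s:8]1>>O=[C:4]=[O:5].c1cc(C2CCC2)cc([C:6]#[N+:2][S-:8])c1`. As drawn, from left to right, this step is a loss of carbon dioxide from a 1,3,4-oxathiazol-2-one to a nitrile sulfide.

The reactant is a five-membered ring, drawn with no formal charges. Going round it, the atoms are C4, O5, C6, N2, S8, and then back to C4. C4 stands between O5 and S8 and holds the carbonyl oxygen as well. C6 stands between O5 and N2 and holds the phenyl ring. Each of the two ring carbons has a heteroatom on both ring sides, and neither bears a hydrogen.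

Two bonds break: C6-O5 and S8-C4. These two cut the ring into two pieces, one made of C4, O5 and the carbonyl oxygen, the other made of C6, N2 and S8 with the phenyl ring still on C6. As drawn, no bond forms between atoms that were not already joined. C4-O5 rises to a double bond, and C4 now bears two doubly bonded oxygens and nothing else. C6-N2 is drawn as a triple bond in the second product. There C6 bears just N2 and the phenyl ring, N2 has a formal positive charge, and S8, bonded to N2 alone, has a formal negative charge.

On geometries from B3LYP-D3(BJ)/def2-SVP throughout: electronic energies in the gas phase, with barriers from the reactant at its lowest located minimum. 39.8 kcal/mol at M06-2X/def2-TZVP, 40.8 kcal/mol at ωB97M-V/def2-TZVP: this step's barrier moves by +1.0 kcal/mol between the two. Its class, 170 steps computed alike, has a median of +1.1 kcal/mol for that change, with eight of ten from +0.7 kcal/mol to +1.2 kcal/mol: this step lies inside that span. For a next step of this class computed alike: add the class's median to the barrier at M06-2X/def2-TZVP and allow for 0.4 kcal/mol: in eight of ten or more of these steps the sum lay that near the barrier at ωB97M-V/def2-TZVP. On this step itself 39.8 kcal/mol with the median added gives 40.9 kcal/mol, 0.1 kcal/mol from the 40.8 kcal/mol at ωB97M-V/def2-TZVP: within that allowance; with nothing added the two barriers lie 1.0 kcal/mol apart; this step is itself among the 170 steps counted.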